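`C[C:2](O[O:5][C:1](N)=O)=[O:3]`

Student: If a paper quotes a barrier for this rearrangement, how does that number depend on the level at which it was obtained?

Tutor: Begin with the ring of atoms in which the bonds change: C1, O5, C2 and O3, a ring of four reacting atoms at the saddle point. Now read the step off the structures. The starting molecule is `C[C:2](O[O:5][C:1](N)=O)=[O:3]`. Here C2 is the acetyl carbon, carrying a methyl group, its carbonyl oxygen O3 and one oxygen of the peroxide link. The other peroxide oxygen, O5, is bonded to C1, the carbon that bears the amino group and a carbonyl oxygen of its own. The product is `C[C:2]1([O:3][C:1](N)=O)O[O:5]1`. In it C2 sits in a three-membered ring with the two peroxide oxygens, and the carbamoyl group hangs on O3.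

So the bookkeeping is this. C2-O5 forms, and that closes the small ring. C1-O3 forms, and that gives the carbamoyl carbon its new partner. C1-O5 breaks. C2-O3 drops to a single bond. The oxygen-oxygen link itself is kept throughout. The whole change, written out, is `C[C:2](O[O:5][C:1](N)=O)=[O:3]>>C[C:2]1([O:3][C:1](N)=O)O[O:5]1`.

Two things are open. How high is the climb to that saddle point? And what does the same climb come to when the energy is taken at other levels, on structures that were optimised only once?

Before any number, the convention: the level is B3LYP-D3(BJ)/def2-SVP in the gas phase and the energies are given in electronic energy, unless something else is named; a barrier is counted from the minimum at the reactant end of the path.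

For the climb itself, the calculation finds a barrier of 65.7 kcal/mol in electronic energy above the minimum at the reactant end of the path at B3LYP-D3(BJ)/def2-SVP in the gas phase. The far side of the path lies at a reaction energy in electronic energy between the minima at the two ends of the path at B3LYP-D3(BJ)/def2-SVP in the gas phase that comes to 21.9 kcal/mol.

Now the other levels, one by one. Start with the same level without its dispersion term, which yields a barrier of 66.4 kcal/mol in electronic energy above the minimum at the reactant end of the path at B3LYP/def2-SVP//B3LYP-D3(BJ)/def2-SVP in the gas phase. Set against the starting value, going from B3LYP-D3(BJ)/def2-SVP to B3LYP/def2-SVP//B3LYP-D3(BJ)/def2-SVP, in electronic energy in the gas phase, moves the barrier, counted from the minimum at the reactant end of the path, by 0.8 kcal/mol, which counts as about the same. For the two ends of the path this single point has a reaction energy in electronic energy between the minima at the two ends of the path at B3LYP/def2-SVP//B3LYP-D3(BJ)/def2-SVP in the gas phase that comes to 22.2 kcal/mol.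

Next, a different level, with a different basis set too. The computed result is a barrier of 67.9 kcal/mol in electronic energy above the minimum at the reactant end of the path at M06-2X/def2-TZVP//B3LYP-D3(BJ)/def2-SVP in the gas phase. Here going from B3LYP-D3(BJ)/def2-SVP to M06-2X/def2-TZVP//B3LYP-D3(BJ)/def2-SVP, in electronic energy in the gas phase, raises the barrier, counted from the minimum at the reactant end of the path, by 2.2 kcal/mol. Alongside it stands a reaction energy in electronic energy between the minima at the two ends of the path at M06-2X/def2-TZVP//B3LYP-D3(BJ)/def2-SVP in the gas phase that comes to 18.4 kcal/mol.

The remaining level shares that basis set, and with it comes a barrier of 64.8 kcal/mol in electronic energy above the minimum at the reactant end of the path at ωB97M-V/def2-TZVP//B3LYP-D3(BJ)/def2-SVP in the gas phase. Its companion is a reaction energy in electronic energy between the minima at the two ends of the path at ωB97M-V/def2-TZVP//B3LYP-D3(BJ)/def2-SVP in the gas phase that comes to 19.5 kcal/mol. As for the difference, going from B3LYP-D3(BJ)/def2-SVP to ωB97M-V/def2-TZVP//B3LYP-D3(BJ)/def2-SVP, in electronic energy in the gas phase, moves the barrier, counted from the minimum at the reactant end of the path, by 0.9 kcal/mol, which counts as about the same.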